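`CCc1ccc(/[C:7]([N:8]=[N+:1]=[N-:3])=[N:2]\C)cc1`

One position varies: the carbon of the benzene ring that stands opposite the ring carbon carrying C7. Five groups are tried there: ethyl in `CCc1ccc(/[C:7]([N:8]=[N+:1]=[N-:3])=[N:2]\C)cc1`, propyl in `CCCc1ccc(/C(N=[N+]=[N-])=N\C)cc1`, isopropoxy in `C/N=C(/N=[N+]=[N-])c1ccc(OC(C)C)cc1`, ethoxycarbonyl in `CCOC(=O)c1ccc(/C(N=[N+]=[N-])=N\C)cc1` and difluoromethyl in `C/N=C(/N=[N+]=[N-])c1ccc(C(F)F)cc1`.

What has to be known next is what all five share. Each reactant carries two things on C7: the azide chain N8, N1, N3 and the imine nitrogen N2 with its methyl group. The ethyl member shows the step that they all take: `CCc1ccc(/[C:7]([N:8]=[N+:1]=[N-:3])=[N:2]\C)cc1>>CCc1ccc(-[c:7]2[n:8][n:1][n:3][n:2]2C)cc1`. The product as drawn holds a five-membered ring of one carbon and four nitrogens. N2-N3 forms, as the end nitrogen of the azide closes onto the imine nitrogen. C7-N8 gains double-bond character, and N2-C7 drops to a single bond.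

Where, then, do the members differ? Every group stands on the benzene ring, across it from C7, and none is bonded to N2, N3 or N8 as drawn. Four of the groups reach the ring through carbon. Ethyl and propyl are alkyl chains, ethoxycarbonyl has a carbonyl carbon there, and difluoromethyl has a carbon with two fluorines. Isopropoxy reaches the ring through oxygen.

A sceptic asks for the size of the effect before anything else. Does a change at that distance from the new bond reach the barrier at all, and by how much? For the energies, the level is ωB97M-V/def2-TZVP//B3LYP-D3(BJ)/def2-SVP in the gas phase and the energies are given in electronic energy, unless something else is named; a barrier is counted from the reactant at its lowest located minimum. In rising order of the barrier in electronic energy above the reactant at its lowest located minimum at ωB97M-V/def2-TZVP//B3LYP-D3(BJ)/def2-SVP in the gas phase: the isopropoxy member, 13.7 kcal/mol, and the difluoromethyl member, 13.8 kcal/mol, and the ethyl member, 13.8 kcal/mol, and the propyl member, 13.8 kcal/mol, and the ethoxycarbonyl member, 13.9 kcal/mol, about the same. The five values cover a range of 0.2 kcal/mol between the lowest and the highest value of the barrier in electronic energy above the reactant at its lowest located minimum at ωB97M-V/def2-TZVP//B3LYP-D3(BJ)/def2-SVP in the gas phase in the series.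

What else has to be known? One quantity at a time, beginning with the reaction energy: how much does it vary among the five groups? In rising order of the reaction energy in electronic energy between the separate, relaxed molecules of the two sides at ωB97M-V/def2-TZVP//B3LYP-D3(BJ)/def2-SVP in the gas phase: the isopropoxy member, -23.7 kcal/mol, and the ethyl member, -23.6 kcal/mol, and the propyl member, -23.6 kcal/mol, and the ethoxycarbonyl member, -23.4 kcal/mol, and the difluoromethyl member, -23.3 kcal/mol, about the same.

The next question concerns the transition state itself, and for that the measures need defining: the bond orders are of Wiberg's kind, in the IAO basis and the charges are IAO charges, at B3LYP-D3(BJ)/def2-SVP. Where does it stand on the path? The transition state is early in all five members.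

How far apart are the two atoms of the new bond at that point? The optimised structures have an N2-N3 distance of 2.20 Å at the transition state of the ethyl member, an N2-N3 distance of 2.20 Å at the transition state of the propyl member and an N2-N3 distance of 2.20 Å at the transition state of the isopropoxy member. The remaining two structures have an N2-N3 distance of 2.19 Å at the transition state of the ethoxycarbonyl member and an N2-N3 distance of 2.19 Å at the transition state of the difluoromethyl member.

One check remains, on the same two atoms. Does the group joined through oxygen differ in charge from groups joined through carbon? For isopropoxy, the calculation has N2 with a charge of -0.26 e at the transition state of the isopropoxy member and N3 with a charge of -0.09 e. Ethoxycarbonyl comes next, with N2 with a charge of -0.25 e at the transition state of the ethoxycarbonyl member and N3 with a charge of -0.08 e. Difluoromethyl has N2 with a charge of -0.25 e at the transition state of the difluoromethyl member and N3 with a charge of -0.08 e.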